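For the step `c1ccccc1[C@H]1[C@@H](O[C@@H](c2cc(cc(c2)Cl)Cl)CO)CCC[N:4]1C.[CH3:2][Br:6]>>Clc1cc(cc(c1)[C@@H](CO)O[C@H]1CCC[N+:4]([C@H]1c1ccccc1)([CH3:2])C)Cl.[Br-:6]`, what changes at the reacting atoms, what does the transition state look like, and how high does the barrier lie?

N4 sits in a ring and carries a methyl group. The ring of the substrate has six atoms. The ring carbon next to N4 bears a phenyl group. The ring carbon beyond it bears an ether oxygen, and the side chain on that oxygen holds a hydroxymethyl group and a dichlorophenyl group. In the bromomethane, C2 carries Br6 and three hydrogens. Between the two sides N4-C2 forms and C2-Br6 breaks. In the product N4 bears four carbons and Br6 stands as bromide. What happens here is a displacement of halide from an alkyl halide by a tertiary amine.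

The forecaster reasoned that two neutral molecules would turn into a separated ammonium and bromide pair. The forecaster thought that the transition state would be fairly late and strongly polarised. C2-Br6 should be stretched well beyond its normal length. The forming N4-C2 bond should be well developed, and it should stay longer than in the finished ammonium. The forecaster judged that the phenyl-bearing ring carbon beside N4 would cost some energy. The forecaster argued that the hydroxyl group could reach the bromide and ease the barrier. The forecaster reasoned that joining two molecules into one should add a free energy cost to the electronic barrier.

Now the saddle point. Wiberg bond orders and charges come from GFN2-xTB. Take C2-Br6. The computation finds C2-Br6 measuring 1.94 Å at the start of the path and a C2-Br6 distance of 2.48 Å at the transition state. The guess of 2.50 Å for C2-Br6 was 0.02 Å too long. For N4-C2 the optimised structures give an N4-C2 length of 1.93 Å in the transition structure and an N4-C2 distance of 1.50 Å at the end of the path. The blind forecast of 2.08 Å for N4-C2 in the transition structure turned out 0.15 Å too long. The transition state carries an N4-C2 bond order of 0.39 and a C2-Br6 bond order of 0.54. Which partner gives electrons? The substrate has given up charge at the saddle point, and the bromomethane has taken up charge at the saddle point.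

That leaves the height of the barrier. Counting starts at the separate molecules, in gas-phase free energy (1 atm, 298 K, low modes treated after Grimme), save where noted. A neural network potential named OrbMol v2 yielded geometries and energies. The calculation finds a 37.0 kcal/mol barrier. The blind forecast of 25.0 kcal/mol for the barrier ended up 12.0 kcal/mol too low. A single initial conformer underlies the barrier. The potential imitates ωB97M-V with def2-TZVPD.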